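Question: which bonds have to be made and broken in `COC(=O)[C:4]#[N+:2][O-:8].COC(=O)[C:3]#[C:9]C(F)(F)F>>COC(=O)[c:4]1[n:2][o:8][c:3](C(=O)OC)[c:9]1C(F)(F)F`, what stands at the reacting atoms, and what barrier does the calculation give for this step within its class?

The step drawn here, read from left to right, is a 1,3-dipolar cycloaddition of a nitrile oxide to an alkyne.

C4-C9 and O8-C3 are the two bonds to be made, and the drawing has no bond that breaks. The nitrile oxide is a chain of three labelled atoms, C4, N2 and O8: C4 is joined to N2 by a triple bond, N2 carries a formal positive charge, O8 carries a formal negative charge, and C4 bears a methyl ester group. The alkyne has C3 and C9 joined by a triple bond; C3 bears a second methyl ester group and C9 a trifluoromethyl group. In the Kekulé drawing of the product, C9-C3 drops to a double bond, and C4-N2 drops to a double bond as well. Both formal charges are gone from the drawn product. The product is an isoxazole, a five-membered ring that runs C4, N2, O8, C3, C9 and back to C4. The ester on C4 and the trifluoromethyl group on C9 stand on neighbouring ring atoms, and the ester on C3 stands beside O8.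

Every structure stays as optimised in the gas phase; a solvent model changes the energy alone; one level serves throughout, B3LYP-D3(BJ)/def2-SVP, and the energies are electronic; each barrier stands above the separated molecules.

The barrier of this step is 6.3 kcal/mol in the gas phase, 7.6 kcal/mol in a conductor-like polarizable continuum model of acetonitrile: the change of medium shifts the barrier by +1.3 kcal/mol.

Across the 285 steps counted in this class, this change of medium moves the barrier by +2.0 kcal/mol in the median; +1.1 kcal/mol to +2.9 kcal/mol covers eight of ten steps; this step, itself counted, lies within that span.

When a further step of the class is taken up, its barrier in the gas phase plus 2.0 kcal/mol stands for the one in the conductor-like model of acetonitrile; the margin on that is 0.9 kcal/mol (so far does the span reach from its median); no error of a continuum model is in that margin, only the spread of the shift.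

This step's barrier by the rule is 6.3 kcal/mol plus 2.0 kcal/mol, which is 8.3 kcal/mol, beside 7.6 kcal/mol computed in the conductor-like model of acetonitrile; the gap, 0.7 kcal/mol, lies inside the margin; the barrier in the gas phase, left as it is, lies 1.3 kcal/mol from the value computed in the conductor-like model of acetonitrile.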